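`[H]/N=[CH:6]\[O:9]C[C:8](C)=[CH2:1]`

The bonds to be made, C6-C1 and C8-O9, and the bond to be broken, C6-O9, carry their atom labels in the reaction `[H]/N=[CH:6]\[O:9]C[C:8](C)=[CH2:1]>>[H]/N=[CH:6]\[CH2:1][C:8]1(C)C[O:9]1`. The bonds that change in this step: a carbon-carbon bond forms, a carbon-oxygen bond forms, a carbon-oxygen bond breaks and a carbon-carbon double bond becomes a single bond; the members of its class, steps that start from one molecule, drawn from a public data set and recomputed here, share this pattern. For the class it counts which bonds change and which of them share an atom, nothing else in the molecule; no member has more than 10 non-hydrogen atoms. The reactant is a single open-chain molecule. Its imine carbon C6 bears one hydrogen, a double bond to a nitrogen that carries a hydrogen of its own, and a single bond to the oxygen O9. From O9 the chain runs through a methylene group to C8, an alkene carbon that bears a methyl group and a double bond to the terminal methylene carbon C1. C6-O9 breaks and C6-C1 forms, in the same step in which C8-O9 forms and C8-C1 drops to a single bond. At the saddle point the reacting atoms C6, C1, C8 and O9 form a ring of four atoms. The product contains a new three-membered oxirane ring made of O9, C8 and the former chain methylene carbon. C8 now bears the methyl group and C1, and C1, now a methylene group, links that ring to C6, which bears the imine nitrogen, one hydrogen and C1. Counted from the minimum at the reactant end of the path: electronic energies, gas phase, geometries from B3LYP-D3(BJ)/def2-SVP throughout. The barrier of this step: 77.6 kcal/mol at B3LYP/def2-SVP; 76.3 kcal/mol at B3LYP-D3(BJ)/def2-SVP; the move, -1.3 kcal/mol. In its class, 125 steps computed alike, the same change comes to -0.6 kcal/mol in the median and to between -1.5 kcal/mol and +0.1 kcal/mol in eight of ten: this step lies inside that span. The class's median move, -0.6 kcal/mol, is smaller than the allowance, so it is the allowance that counts; take the barrier at B3LYP/def2-SVP of a next step computed alike and add the median of its class; the barrier at B3LYP-D3(BJ)/def2-SVP should lie within 0.9 kcal/mol of that: of the steps counted, eight of ten or more bear that out. With nothing added this step's barriers at B3LYP/def2-SVP and at B3LYP-D3(BJ)/def2-SVP lie 1.3 kcal/mol apart; once the median is added the distance is 0.7 kcal/mol (the sum: 77.0 kcal/mol): within the allowance. This step is one of the 125 steps counted.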